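`CC(C)=CCc1[c:9]([O-:1])c(C(/C=C/c2ccc(OC)cc2)=O)ccc1OC.C[CH2:7][Br:8]`

A: The two bonds at stake are O1-C7 and C7-Br8, in this drawing: `CC(C)=CCc1[c:9]([O-:1])c(C(/C=C/c2ccc(OC)cc2)=O)ccc1OC.C[CH2:7][Br:8]>>c1(CC=C(C)C)[c:9](c(ccc1OC)C(/C=C/c1ccc(OC)cc1)=O)[O:1][CH2:7]C.[Br-:8]`. O1-C7 forms and C7-Br8 breaks.

B: What sits on the reacting atoms?

A: O1 carries the formal negative charge and is bonded to C9, a ring carbon. One ring neighbour of C9 bears the ketone, and the other bears the side chain with its carbon-carbon double bond. C7 is a methylene carbon with a methyl group and Br8 on it. In the product, O1 bears an ethyl group and Br8 stands alone as bromide.

B: And the rest of the substrate?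

A: It is drawn the same on both sides: the ketone, the two methoxy groups and the two carbon-carbon double bonds outside the rings. The step is a displacement of halide from an alkyl halide by an aryloxide.

B: That leaves three questions. How long are the two bonds at the saddle point, how do O1, C7 and Br8 line up there, and how large is the barrier? What is the reference for the bond to bromine?

A: The computed structures give C7-Br8 measuring 1.97 Å at the path's start. For the new bond, the geometry has O1-C7 at 1.45 Å at the end of the path.

B: And at the transition state?

A: The optimised structure has lengths of 2.05 Å for O1-C7 and 2.49 Å for C7-Br8 at the saddle. Its three reacting atoms make an angle O1-C7-Br8 of 159° in the transition state. To go beyond geometry: GFN2-xTB yielded the Wiberg bond orders and the charges.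

B: On that scale, what do O1-C7 and C7-Br8 have at the saddle point?

A: The structure has O1-C7 with a bond order of 0.30 at the transition state and C7-Br8 with a bond order of 0.50.

B: C9-O1 is drawn as a single bond on both sides. What does the calculation say of it?

A: It gives C9-O1 with a bond order of 1.33.

B: Which partner gives electrons?

A: The substrate has given up charge at the transition state, and the bromoethane has taken up charge at the saddle point.

B: Now the height of the barrier.

A: The geometries and energies were taken from OrbMol v2, which is a neural network potential. For the energies, barriers count from the complex of both partners, in gas-phase free energy (298 K, 1 atm, Grimme's treatment of low modes), except where stated. The calculation finds an 18.6 kcal/mol barrier. One initial conformer stands behind the barrier. The potential was built to copy ωB97M-V in def2-TZVPD.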